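The question is what the step `C[C@@H:3]1[CH:9]=[C:5](c2cccc(Cl)c2)[CH2:2][S:7]1(=O)=O>>C/[CH:3]=[CH:9]\[C:5](c1cccc(Cl)c1)=[CH2:2].O=[S:7]=O` does to its labelled atoms, and what the calculation gives for its two sides.

As drawn, from left to right, this step is a cheletropic loss of sulfur dioxide from a 3-sulfolene to a diene.

S7 is a sulfonyl sulfur with two oxo oxygens, and it is bonded to C3 and C2. C3 bears a methyl group and one hydrogen and is a stereocentre as drawn; C2 is a methylene group. Next to C3 stands C9, which bears one hydrogen, and next to C2 stands C5, which bears a phenyl ring with a chlorine meta to the point of attachment. C9 and C5 share the double bond of the reactant. The reactant is a five-membered cyclic sulfone whose ring holds one sulfur and four carbons.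

On the product side stand two molecules. One is the open-chain diene, with the backbone C3, C9, C5, C2: the methyl group sits at the C3 end, the chlorophenyl group on the inner carbon C5, and C2 is a methylene end. The other is sulfur dioxide, made up of S7 and its two oxygens. Two bonds break: C3-S7 and C2-S7. C3-C9 rises to a double bond, drawn with the methyl group and C5 cis across it. C5-C2 rises to a double bond. C9-C5 drops to a single bond. The stereocentre at C3 is gone on the product side, where C3 carries the methyl group, one hydrogen and C9 alone.

All energies are electronic energies in the gas phase; a reaction energy is the difference between the separate, relaxed molecules of the two sides; the two levels differ in how the energy is computed, not in the structures: the geometries are those of B3LYP-D3(BJ)/def2-SVP. The reaction energy of this step is 19.9 kcal/mol at M06-2X/def2-TZVP, 20.3 kcal/mol at ωB97M-V/def2-TZVP; the shift is +0.4 kcal/mol. In this class, with 493 steps counted, the shift has its median at +0.8 kcal/mol; +0.4 kcal/mol to +1.5 kcal/mol holds eight of ten; this step, one of those counted, lies at the lower end of that span. For a further step in this class, its reaction energy at M06-2X/def2-TZVP plus 0.8 kcal/mol stands for the one at ωB97M-V/def2-TZVP, with a margin of 0.7 kcal/mol, that span's farthest reach from its median; it is the shift's spread that the margin measures: how near either level comes to the true value is another matter. Applied to this step, the rule turns 19.9 kcal/mol into 20.7 kcal/mol (plus 0.8 kcal/mol); the value computed at ωB97M-V/def2-TZVP is 20.3 kcal/mol, 0.4 kcal/mol away, inside the margin.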